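What sits on the reacting atoms? The reaction as drawn is `[Br:4][CH2:3]CCC[N:6](CC1(CCCCC1)CC(=O)O)CN1CCNCC1>>N1CCN(CC1)C[N+:6]1(CCC[CH2:3]1)CC1(CCCCC1)CC(=O)O.[Br-:4]`. N6 carries three carbon groups: a methylene leading to the cyclohexane ring, a methylene leading to the piperazine ring, and a four-carbon chain whose far carbon is C3. That same C3 bears Br4. The cyclohexane carbon in question also holds a side arm ending in the carboxylic acid group. N6 is neutral on the left and formally positive on the right, where bromide stands apart as an anion. Two bonds change: N6-C3 forms and C3-Br4 breaks. This is a cyclisation in which an amine displaces bromide from its own chain.

What should all this cost? The forecaster reasoned that a neutral molecule separating into two opposite charges should be expensive. It expected the chain to hold the nucleophile near C3, and that should help. The forecaster thought the ring closure would force the angle at C3 somewhat away from linear. It expected the groups on N6 to slow the attack modestly. The forecaster pictured a late transition state with much negative charge on the departing bromide. C3-Br4 should then be greatly stretched, and N6-C3 should be fairly advanced yet clearly longer than the final bond.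

How long are the two bonds where each is intact? The optimised structures have C3-Br4 at 1.95 Å at the reactant end and an N6-C3 distance of 1.54 Å at the end of the path. What of the picture in between? The calculation has 2.00 Å for N6-C3 and 2.56 Å for C3-Br4 in the transition state. The guess of 2.05 Å for N6-C3 was 0.05 Å too long. For the bond to bromine, the guess of 2.58 Å for C3-Br4 came out 0.02 Å too long.

How much bonding do those distances carry? The Wiberg bond orders stem from GFN2-xTB. The two distances come with N6-C3 with a bond order of 0.37 at the saddle and C3-Br4 with a bond order of 0.50.

What does this geometry cost? The origin of both energies and geometries is the neural network potential OrbMol v2. Values are gas-phase electronic energy, measured from the minimum at the start of the path, unless noted. The climb comes out as a 31.6 kcal/mol barrier. The blind guess of 24.0 kcal/mol for the barrier turned out 7.6 kcal/mol too low. And where does the step finish? The computation returns a reaction energy of 7.5 kcal/mol between the minima at either end, the products lying together as an ion pair. The path began from a single starting conformer. The potential was trained to match ωB97M-V with def2-TZVPD. The reaction energy is uphill only because nothing solvates the ions in the gas phase: in a polar solvent such a ring closure runs downhill, to the ammonium salt.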